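`O=c1o[cH:3][cH:7][cH:5][cH:9]1.C/[CH:8]=[CH:4]/C>>C[C@@H:8]1[C@H:9]2C(=O)O[C@H:3]([CH:7]=[CH:5]2)[C@H:4]1C`

`O=c1o[cH:3][cH:7][cH:5][cH:9]1.C/[CH:4]=[CH:8]/[N+](=O)[O-]>>C[C@H:4]1[C@H:3]2OC(=O)[C@H:9]([CH:5]=[CH:7]2)[C@@H:8]1[N+](=O)[O-]`

The pair shown is made of two reactions of a single class: from left to right as drawn, a Diels-Alder reaction of a 2-pyrone with an alkene each time.

The single change between the two structures is the group on C8: a methyl group in the methyl member, a nitro group in the nitro member. On the left-hand side of each reaction stand two molecules: the pyrone, whose ring holds C3, C7, C5 and C9, and an alkene with a double bond between C8 and C4. In the methyl member this alkene bears a methyl group on each of C8 and C4; in the nitro member it bears the nitro group on C8 and a methyl group on C4. On the right-hand side of each reaction stands one molecule, a bridged bicyclic lactone with C3 and C9 as its bridgeheads. Two bonds form, C9-C8 and C3-C4. C5-C7 rises to a double bond, while C9-C5, C7-C3 and C8-C4 each drop to a single bond. The varied group sits on C8, itself an atom whose bonds change: on the left-hand side on an alkene carbon, on the right-hand side on a ring carbon bonded to C9 and C4.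

Right-hand side less left-hand side, taken between the separate, relaxed molecules of the two sides: that is either member's reaction energy; what is compared throughout is the electronic reaction energy in the gas phase; lower means further towards the negative; at 1.0 kcal/mol or less apart, two reaction energies are too close to call; structures are not part of the comparison: reactants and products are those optimised at B3LYP-D3(BJ)/def2-SVP for both levels. The reaction energies at B3LYP-D3(BJ)/def2-SVP are -25.1 kcal/mol (the methyl member) and -24.5 kcal/mol (the nitro member): too close to call, the difference being 0.6 kcal/mol. For the reaction energy at B3LYP-D3(BJ)/def2-TZVP the calculation returns -18.7 kcal/mol for the methyl member and -17.1 kcal/mol for the nitro member; the difference comes to 1.6 kcal/mol, and the lower value belongs to the methyl member. The nitro member's reaction energy less the methyl member's equals the energy of an exchange on paper, in which the nitro member's reaction runs forwards and the methyl member's backwards. From B3LYP-D3(BJ)/def2-SVP to B3LYP-D3(BJ)/def2-TZVP, +6.4 kcal/mol is the shift of the methyl member's reaction energy and +7.4 kcal/mol that of the nitro member's; the difference reads +0.6 kcal/mol at B3LYP-D3(BJ)/def2-SVP and +1.6 kcal/mol at B3LYP-D3(BJ)/def2-TZVP and so changes by 1.0 kcal/mol. In this class, where 178 pairs of 125 reactions are counted, one reaction energy shifts by 6.5 kcal/mol and a pair's difference by 0.4 kcal/mol (median sizes); in eight pairs out of ten the difference changes by 0.8 kcal/mol at most; of 124 pairs with a lower member at B3LYP-D3(BJ)/def2-SVP, that member is still the lower at B3LYP-D3(BJ)/def2-TZVP in 114, the other one in none, and the call is too close in 10; this pair was itself counted. Given a further pair from this class, no correction is applied: the difference at B3LYP-D3(BJ)/def2-SVP is taken over at B3LYP-D3(BJ)/def2-TZVP, and eight times out of ten that misses by 0.8 kcal/mol or less; of the 124 ranked pairs the ranking survives in 114; single reaction energies are shifted at least twice as much, 6.5 kcal/mol against 0.4 kcal/mol in the median; the accuracy of either level is not what these counts test. The rule, applied to this pair, misses by 1.0 kcal/mol, outside the 0.8 kcal/mol allowed; at B3LYP-D3(BJ)/def2-SVP no lower member can be named, while at B3LYP-D3(BJ)/def2-TZVP the methyl member lies lower.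

How often such an estimate holds was counted on some computed cases of the class; for further cases it may hold less often.

The reaction energies are better taken from ωB97M-V/def2-TZVP, which on the same geometries gives -30.3 kcal/mol for the methyl member and -29.3 kcal/mol for the nitro member.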